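The bonds to look at in `C/[CH:3]=[CH:9]/[CH2:7][B:8]1OCCO1>>C[C@@H:3]([CH:9]=[CH2:7])[B:8]1OCCO1` are B8-C3, which forms, and B8-C7, which breaks. The step drawn here, read from left to right, is a 1,3-borotropic shift of an allylboron compound.

Take the reactant `C/[CH:3]=[CH:9]/[CH2:7][B:8]1OCCO1` atom by atom, the way one reads a substrate before planning anything with it. Its carbon skeleton is an unbranched chain of four carbons: a methyl group, then C3, then C9, then C7. C3 and C9 each carry one hydrogen and share the double bond, which is drawn trans. The methyl group sits on C3, and C7 sits on C9. C7 is a methylene carbon: it carries two hydrogens and the boron atom B8. B8 has three bonds, one to C7 and two to oxygen.

The two oxygens are tied to each other through a two-carbon bridge. The boron atom therefore belongs to a five-membered ring made of one boron, two oxygens and two carbons. That ring stays as drawn on both sides of the arrow.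

Now the product `[CH2:7]=[CH:9][C@H:3](C)[B:8]1OCCO1`. It has the same four carbons in the same chain, and the boron atom stands at the other end of the stretch C3, C9, C7. C3 has four single bonds: to its methyl group, to its hydrogen, to C9 and to B8. The product is drawn with a defined configuration at C3, and the reactant has no such centre. C7 is now a terminal methylene end, and C9 still carries its one hydrogen.

What has to happen along the chain, read from left to right? B8-C3 forms. B8-C7 breaks. C7-C9 rises to a double bond. C9-C3 drops to a single bond. All of this belongs to one step, and the two sides of the arrow hold the same atoms. Every hydrogen stays on its carbon, and the methyl group stays on C3. The boron atom starts on a methylene carbon and ends on a carbon that bears a methyl group and a vinyl group.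

How far a bond has come means the share that it has made of its change in Wiberg bond order between the path's two ends; energies are electronic, at B3LYP-D3(BJ)/def2-SVP, in the gas phase, counted from the minimum at the reactant end of the path. The barrier comes to 42.5 kcal/mol, the reaction energy to +3.5 kcal/mol. The saddle point has B8-C3 at 1.82 Å (bond order 0.52) and B8-C7 at 1.88 Å (bond order 0.48). At the saddle point the two forming and breaking bonds have come 53% of their way on the mean; its class, 52 steps computed alike, has a median of 54%, with eight of ten from 51% to 58%: this step lies inside that span. Halved at the median of their reaction energies, +5.4 kcal/mol, these steps show a median of 53% at the saddle points of the less uphill half and of 54% in the other half: within a point of each other: in this class the two halves do not part; this step is of the less uphill half. Beside two other classes computed alike, from the most downhill on, each with its median reaction energy and the median of how far the bonds have come at its saddle points: a Diels-Alder reaction, 3,859 steps: -34.9 kcal/mol, 35%; a [2+2] cycloaddition of a ketene with an alkene to a cyclobutanone, 53 steps: -28.4 kcal/mol, 41%; this step's class, 52 steps: +5.4 kcal/mol, 54%. A next step of this step's class has 4 points to allow for around the class's median: eight of ten or more of its steps keep within that.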